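The bonds to be made and broken are read from the atom labels of the reaction as drawn: `C1CC1/[C:8](=[CH:3]/[CH:2]=[CH2:5])[CH:4]=[CH2:1]>>C1CC1[C:8]1=[CH:4][CH2:1][CH2:5][CH:2]=[CH:3]1`. As drawn, from left to right, this step is a 6 pi electrocyclic ring closure. The reactant `[CH2:5]=[CH:2]/[CH:3]=[C:8](\[CH:4]=[CH2:1])C1CC1` is an open-chain triene of six carbon atoms that runs C1, C4, C8, C3, C2, C5. Its three carbon-carbon double bonds, C4-C1, C3-C8 and C5-C2, are joined by the single bonds C8-C4 and C2-C3. The two ends of the chain, C1 and C5, are both methylene ends, each bearing two hydrogens. C4, C3 and C2 each carry one hydrogen. C8 carries none and bears the one substituent of the chain, a cyclopropyl group attached through a single bond; none of the bonds of that three-membered ring is among those that change. In the drawn configuration of the double bond C3-C8, the atoms C2 and C4 stand on the same side. One bond has to be made: C5-C1 forms between the two chain ends. No bond breaks as drawn. C4-C1, C3-C8 and C5-C2 each drop to a single bond, while C2-C3 and C8-C4 each rise to a double bond. The product `[CH:2]1=[CH:3][C:8](C2CC2)=[CH:4][CH2:1][CH2:5]1` holds a new six-membered carbon ring, closed by C5-C1. C1 and C5 are now neighbouring methylene groups of that ring, and C8, a ring atom of a double bond, bears the cyclopropyl group. The geometries come from B3LYP-D3(BJ)/def2-SVP; the barriers, electronic energies in the gas phase, count from the reactant at its lowest located minimum. The barrier of this step: 28.0 kcal/mol at B3LYP-D3(BJ)/def2-SVP; 28.8 kcal/mol at B3LYP-D3(BJ)/def2-TZVP; the move, +0.8 kcal/mol. The 171 steps of its class computed alike show +0.6 kcal/mol in the median for that change, eight of ten between +0.1 kcal/mol and +1.0 kcal/mol: this step lies inside that span. For a next step of this class computed alike: add the class's median to the barrier at B3LYP-D3(BJ)/def2-SVP and allow for 0.5 kcal/mol: so near the sum came to the barrier at B3LYP-D3(BJ)/def2-TZVP in eight of ten or more of these steps. This step's own sum, 28.6 kcal/mol, misses its barrier at B3LYP-D3(BJ)/def2-TZVP by 0.2 kcal/mol: within the allowance.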